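`CC(=O)OC[C:9]([S:8][CH2:5][CH:1]=[CH2:4])=[CH2:6]`

Let us start with the ring of atoms in which the bonds change, and walk round it on the board: C9, S8, C5, C1, C4, C6. In the reactant `CC(=O)OC[C:9]([S:8][CH2:5][CH:1]=[CH2:4])=[CH2:6]` these atoms make an open chain. S8 ties the allyl piece, C5 to C1 to C4, to the vinyl carbon C9, and C9 carries both the terminal methylene C6 and the arm that holds the acetate group. The two chain ends are C6 and C4, each a terminal methylene of a double bond.

Now we read the product, `CC(=O)OC[C:9](=[S:8])[CH2:6][CH2:4][CH:1]=[CH2:5]`, against that. C6-C4 forms. S8-C5 breaks. C9-S8 rises to a double bond, and C5-C1 rises to a double bond as well. C6-C9 drops to a single bond, and C1-C4 drops to a single bond. One bond forms and one bond breaks, and around them the double bonds each move over by one position. The acetate arm on C9 is the same on both sides of the arrow. At the saddle point the reacting atoms form a ring of six, and its shape is a chair.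

Before any energy goes on the board we fix our convention: energies are given in electronic energy at B3LYP-D3(BJ)/def2-SVP in the gas phase, unless something else is named, and a barrier is counted from the reactant at its lowest located minimum. The saddle point and the minima on both sides were optimised there, and each of the other levels is a single point on those structures.

What do we want to know? How high is the barrier of this step? And by how much does that number differ when we hand the same structures to another level?

We take the shifts before the barriers, beginning with the same functional and basis set but with the correction term left off: set against B3LYP-D3(BJ)/def2-SVP, B3LYP/def2-SVP//B3LYP-D3(BJ)/def2-SVP raises the barrier, counted from the reactant at its lowest located minimum, by 1.9 kcal/mol, both in electronic energy in the gas phase. Next we keep the correction and change only the basis set: set against B3LYP-D3(BJ)/def2-SVP, B3LYP-D3(BJ)/def2-TZVP//B3LYP-D3(BJ)/def2-SVP raises the barrier, counted from the reactant at its lowest located minimum, by 1.1 kcal/mol, both in electronic energy in the gas phase. Then comes a different functional in the original basis set: set against B3LYP-D3(BJ)/def2-SVP, PBE0-D3(BJ)/def2-SVP//B3LYP-D3(BJ)/def2-SVP raises the barrier, counted from the reactant at its lowest located minimum, by 1.2 kcal/mol, both in electronic energy in the gas phase. That leaves the last pair of levels, which share a functional, and we begin with this one: set against B3LYP-D3(BJ)/def2-SVP, M06-2X/6-31G(d)//B3LYP-D3(BJ)/def2-SVP raises the barrier, counted from the reactant at its lowest located minimum, by 2.5 kcal/mol, both in electronic energy in the gas phase. For its partner, set against B3LYP-D3(BJ)/def2-SVP, M06-2X/6-311+G(d,p)//B3LYP-D3(BJ)/def2-SVP raises the barrier, counted from the reactant at its lowest located minimum, by 3.7 kcal/mol, both in electronic energy in the gas phase.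

With the shifts written down, we can put the barriers themselves beside them in one row, and in the calculation the barrier in electronic energy above the reactant at its lowest located minimum in the gas phase, always with the saddle point and the minima on both sides as optimised at B3LYP-D3(BJ)/def2-SVP, comes to 18.8 kcal/mol at B3LYP-D3(BJ)/def2-SVP, 20.7 kcal/mol at B3LYP/def2-SVP, 19.9 kcal/mol at B3LYP-D3(BJ)/def2-TZVP, 22.5 kcal/mol at M06-2X/6-311+G(d,p), 21.3 kcal/mol at M06-2X/6-31G(d) and 20.0 kcal/mol at PBE0-D3(BJ)/def2-SVP.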